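Student: When someone quotes the barrier of this cycloaddition, which number do they mean?

Tutor: Let us begin with the two molecules as drawn. The diene `Br/[CH:4]=[CH:3]/[CH:8]=[CH2:6]` carries a bromine on C4, while its other end, C6, is a plain methylene. In the partner `CC(=O)/[CH:5]=[CH:7]/Cl` the acetyl group sits on C5 and the chlorine on C7. The product `CC(=O)[C@@H:5]1[C@@H:4](Br)[CH:3]=[CH:8][CH2:6][C@H:7]1Cl` is a six-membered ring. Two bonds form, C6-C7 and C4-C5. Within the diene, C6-C8 and C3-C4 each drop to a single bond, and C8-C3 rises to a double bond. C7-C5 drops to a single bond as well. The saddle point is the exo one, with the diene s-cis and the reacting atoms in a ring of six atoms.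

That settles what happens. How high is the climb, and from where is it counted? A convention has to be fixed before any value means anything: what follows is electronic energy at ωB97M-V/def2-TZVP on geometries from B3LYP-D3(BJ)/def2-SVP in the gas phase wherever nothing else is named, with each barrier counted from the separated molecules. With that agreed, the calculation arrives at a barrier in electronic energy above the separated molecules at ωB97M-V/def2-TZVP//B3LYP-D3(BJ)/def2-SVP in the gas phase that comes to 17.2 kcal/mol.

Now the starting point. From where else can the count begin when two molecules meet? For the same saddle point there is also a barrier in electronic energy above the complex of the two partners at ωB97M-V/def2-TZVP//B3LYP-D3(BJ)/def2-SVP in the gas phase that comes to 20.7 kcal/mol. How far apart do the two zeros lie at the level of the geometries? There, counted from the complex of the two partners the barrier in electronic energy at B3LYP-D3(BJ)/def2-SVP in the gas phase is 5.6 kcal/mol higher than counted from the separated molecules. Keep basis-set superposition in mind: with a double-zeta basis, partners that sit close use each other's basis functions, so the complex and the saddle point both come out a few kcal/mol too low relative to the separated molecules.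

Next, the level of theory. What do other levels make of the very same structures? Side by side, on the geometries optimised at B3LYP-D3(BJ)/def2-SVP, the saddle point's and those of the minima on both sides, the barrier in electronic energy above the separated molecules in the gas phase comes to 10.0 kcal/mol at B3LYP-D3(BJ)/def2-SVP, 9.8 kcal/mol at B3LYP-D3(BJ)/6-31G(d), 18.9 kcal/mol at ωB97X-D/def2-TZVP and 17.2 kcal/mol at ωB97M-V/def2-TZVP. Each can then be set against the geometry's own level. For one of them, going from B3LYP-D3(BJ)/def2-SVP to B3LYP-D3(BJ)/6-31G(d)//B3LYP-D3(BJ)/def2-SVP, in electronic energy in the gas phase, moves the barrier, counted from the separated molecules, by 0.3 kcal/mol, which counts as about the same. For another, going from B3LYP-D3(BJ)/def2-SVP to ωB97X-D/def2-TZVP//B3LYP-D3(BJ)/def2-SVP, in electronic energy in the gas phase, raises the barrier, counted from the separated molecules, by 8.8 kcal/mol.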